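What sits on the reacting atoms? In `[CH:5]#[N+:2][S-:6]` C5 carries one hydrogen and is triply bonded to N2, and N2 carries S6 at its other side. N2 bears the formal positive charge and S6 the formal negative one. In `C[C:9](C)=[CH:3]c1ncco1` a double bond joins C9 and C3. C9 carries two methyl groups, and C3 carries one hydrogen and an oxazole ring.

Which atoms can meet? Two pairings are open, and each one forms two new bonds. On the methyl-bearing carbon at sulfur path, `[CH:5]#[N+:2][S-:6].C[C:9](C)=[CH:3]c1ncco1>>C[C:9]1(C)[S:6][N:2]=[CH:5][C@@H:3]1c1ncco1`, C5-C3 and S6-C9 form. On the methyl-bearing carbon at carbon path, `[CH:5]#[N+:2][S-:6].C[C:9](C)=[CH:3]c1ncco1>>C[C:9]1(C)[CH:5]=[N:2][S:6][C@@H:3]1c1ncco1`, C5-C9 and S6-C3 form. In both, C3-C9 drops to a single bond and C5-N2 drops to a double bond. Either way the product holds a five-membered ring of sulfur, nitrogen and three carbons. In `C[C:9]1(C)[S:6][N:2]=[CH:5][C@@H:3]1c1ncco1` the ring runs C9, S6, N2, C5, C3, and in `C[C:9]1(C)[CH:5]=[N:2][S:6][C@@H:3]1c1ncco1` it runs C9, C5, N2, S6, C3. The oxazole ring stays on C3 and the two methyl groups stay on C9 in each of them.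

Which pairing should the structures favour? The forecaster reasoned that the two methyl groups on C9 would push electron density toward C3. It reasoned that the oxazole ring would accept electrons and that a developing positive charge would rest best on C9. The forecaster thought that S6 would act as the electron-rich end and that C5 would act as the electrophilic end. A good match should then join C5 to C3 and S6 to C9. The forecaster argued that a short carbon-carbon bond would sit poorly on C9 with its two methyl groups, and that the longer sulfur-carbon bond would tolerate them. The forecaster expected that the methyl-bearing carbon at sulfur path would have the lower barrier.

Unless something else is named, an energy here is an electronic energy at ωB97M-V/def2-TZVP on geometries from B3LYP-D3(BJ)/def2-SVP in the gas phase, and a barrier is counted from the separated molecules. On the barriers, the blind forecast that the methyl-bearing carbon at sulfur path would have the lower barrier does not hold: the barrier in electronic energy above the separated molecules at ωB97M-V/def2-TZVP//B3LYP-D3(BJ)/def2-SVP in the gas phase on the methyl-bearing carbon at sulfur path, 11.1 kcal/mol, and that on the methyl-bearing carbon at carbon path, 11.4 kcal/mol, are about the same. In the calculation, the barrier in electronic energy above the separated molecules at ωB97M-V/def2-TZVP//B3LYP-D3(BJ)/def2-SVP in the gas phase of the methyl-bearing carbon at carbon path and that of the methyl-bearing carbon at sulfur path lie 0.3 kcal/mol apart, which counts as about the same. The methyl-bearing carbon at sulfur path and the methyl-bearing carbon at carbon path lie too close to name a winner.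

How far have the new bonds come at each saddle point? As a note on the measures, the bond orders are of Wiberg's kind, in the IAO basis and the charges are IAO charges, at B3LYP-D3(BJ)/def2-SVP. The transition state is early in both paths.

Each path can now be taken bond by bond. C5-C3 has covered 31% of the way to its product bond order at the transition state of the methyl-bearing carbon at sulfur path, and S6-C9 has covered 28% of the way to its product bond order. C5-C3 and S6-C9 are about equally far along at the transition state of the methyl-bearing carbon at sulfur path. Turning to the other pairing, C5-C9 has covered 33% of the way to its product bond order at the transition state of the methyl-bearing carbon at carbon path, and S6-C3 has covered 21% of the way to its product bond order.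

Where do the saddle points differ in charge? At the two ends of the dipole, the two paths are about the same in the charge on C5 and the charge on S6, all at the transition state. The atoms of the former double bond remain to be read. The calculation has a charge of -0.21 e on C3 at the transition state of the methyl-bearing carbon at sulfur path, with a charge of 0.08 e on C9. Beside these stand a charge of -0.17 e on C3 at the transition state of the methyl-bearing carbon at carbon path and a charge of 0.04 e on C9.

What of the two ring products? The reaction energy in electronic energy between the separate, relaxed molecules of the two sides at ωB97M-V/def2-TZVP//B3LYP-D3(BJ)/def2-SVP in the gas phase on the methyl-bearing carbon at sulfur path, -49.1 kcal/mol, and that on the methyl-bearing carbon at carbon path, -48.2 kcal/mol, are about the same.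

Back to the barriers, the barrier in electronic energy above the separated molecules at B3LYP-D3(BJ)/def2-SVP in the gas phase on the methyl-bearing carbon at sulfur path, 7.1 kcal/mol, is higher than that on the methyl-bearing carbon at carbon path, 5.7 kcal/mol.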